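`C[N+:1](=[CH2:2])[N-:6]C(=O)C(F)(F)F.C/[CH:4]=[CH:8]\CC#N`

In the azomethine imine, N1 carries a methyl group and a double bond to the methylene carbon C2, while the formally negative N6 carries the trifluoroacetyl group. In the alkene, C4 bears a methyl group and C8 a cyanomethyl group, and these two substituents stand cis as drawn. The step as drawn is `C[N+:1](=[CH2:2])[N-:6]C(=O)C(F)(F)F.C/[CH:4]=[CH:8]\CC#N>>C[N:1]1[CH2:2][C@H:8](CC#N)[C@H:4](C)[N:6]1C(=O)C(F)(F)F`. As drawn, from left to right, this step is a 1,3-dipolar cycloaddition of an azomethine imine to an alkene.

Two bonds form, C2-C8 and N6-C4, and C2-N1 and C8-C4 each drop to a single bond. A five-membered ring closes through N1, C2, C8, C4 and N6.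

The saddle point, which has the endo shape, and the minima on both sides were optimised at B3LYP-D3(BJ)/def2-SVP in gas phase; every other level is a single point on those structures. How high is the barrier at each level? What reaction energy belongs to each? And how far does each single point stand from the level of the geometry?

What follows is electronic energy at B3LYP-D3(BJ)/def2-SVP in the gas phase, with each barrier counted from the separated molecules, wherever nothing else is named. For the endo saddle point the starting value is a barrier that comes to 5.1 kcal/mol above the separated molecules, in electronic energy at B3LYP-D3(BJ)/def2-SVP in the gas phase. The first single point on these structures yields a barrier that comes to 16.8 kcal/mol above the separated molecules, in electronic energy at B3LYP/6-31G(d)//B3LYP-D3(BJ)/def2-SVP in the gas phase. The next one returns a barrier that comes to 4.7 kcal/mol above the separated molecules, in electronic energy at PBE0-D3(BJ)/def2-SVP//B3LYP-D3(BJ)/def2-SVP in the gas phase. Then comes a barrier that comes to 13.5 kcal/mol above the separated molecules, in electronic energy at M06-2X/def2-TZVP//B3LYP-D3(BJ)/def2-SVP in the gas phase. The series continues with a barrier that comes to 11.2 kcal/mol above the separated molecules, in electronic energy at ωB97X-D/6-311+G(d,p)//B3LYP-D3(BJ)/def2-SVP in the gas phase. It closes on a barrier that comes to 13.8 kcal/mol above the separated molecules, in electronic energy at ωB97X-D/def2-TZVP//B3LYP-D3(BJ)/def2-SVP in the gas phase.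

Now the product side, in the same order. The step as a whole carries a -44.8 kcal/mol reaction energy between the separate, relaxed molecules of the two sides, in electronic energy at B3LYP-D3(BJ)/def2-SVP in the gas phase. The first single point supplies a -33.9 kcal/mol reaction energy between the separate, relaxed molecules of the two sides, in electronic energy at B3LYP/6-31G(d)//B3LYP-D3(BJ)/def2-SVP in the gas phase. Next stands a -53.1 kcal/mol reaction energy between the separate, relaxed molecules of the two sides, in electronic energy at PBE0-D3(BJ)/def2-SVP//B3LYP-D3(BJ)/def2-SVP in the gas phase. After that the step shows a -42.8 kcal/mol reaction energy between the separate, relaxed molecules of the two sides, in electronic energy at M06-2X/def2-TZVP//B3LYP-D3(BJ)/def2-SVP in the gas phase. The series goes on to a -46.9 kcal/mol reaction energy between the separate, relaxed molecules of the two sides, in electronic energy at ωB97X-D/6-311+G(d,p)//B3LYP-D3(BJ)/def2-SVP in the gas phase. Its final entry is a -44.6 kcal/mol reaction energy between the separate, relaxed molecules of the two sides, in electronic energy at ωB97X-D/def2-TZVP//B3LYP-D3(BJ)/def2-SVP in the gas phase.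

The shifts of the barrier keep that order as well. Going from B3LYP-D3(BJ)/def2-SVP to B3LYP/6-31G(d)//B3LYP-D3(BJ)/def2-SVP, in electronic energy in the gas phase, raises the barrier, counted from the separated molecules, by 11.7 kcal/mol. For the single point that keeps the basis set of the optimisation, going from B3LYP-D3(BJ)/def2-SVP to PBE0-D3(BJ)/def2-SVP//B3LYP-D3(BJ)/def2-SVP, in electronic energy in the gas phase, moves the barrier, counted from the separated molecules, by 0.4 kcal/mol: the two values count as about the same. Then, going from B3LYP-D3(BJ)/def2-SVP to M06-2X/def2-TZVP//B3LYP-D3(BJ)/def2-SVP, in electronic energy in the gas phase, raises the barrier, counted from the separated molecules, by 8.4 kcal/mol. The remaining two levels differ from each other in basis set alone. For the first of them, going from B3LYP-D3(BJ)/def2-SVP to ωB97X-D/6-311+G(d,p)//B3LYP-D3(BJ)/def2-SVP, in electronic energy in the gas phase, raises the barrier, counted from the separated molecules, by 6.1 kcal/mol. For the second, going from B3LYP-D3(BJ)/def2-SVP to ωB97X-D/def2-TZVP//B3LYP-D3(BJ)/def2-SVP, in electronic energy in the gas phase, raises the barrier, counted from the separated molecules, by 8.7 kcal/mol.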